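I start from the drawn step: `C[c:3]1[n:5][n:1][n:7](-c2ccc(C#N)cc2)[n:8]1>>C[C:3]#[N+:8][N-:7]c1ccc(C#N)cc1.[N:5]#[N:1]`. The forecaster thought of a stabilised five-membered ring that has to give up dinitrogen. Now I read the atoms myself. The reactant holds a five-membered ring of one carbon and four nitrogens. Going round it, I meet C3, N5, N1, N7 and N8. C3 carries the methyl group. N7 carries the cyanophenyl group. The bonds that must break are C3-N5 and N7-N1. N5 and N1 leave as dinitrogen. C3, N8 and N7 stay joined as a chain, drawn with a triple bond between C3 and N8, a positive charge on N8 and a negative charge on N7.

The step drawn here, read from left to right, is a loss of dinitrogen from a 2,5-disubstituted tetrazole to a nitrile imine.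

How high is the climb? The forecaster reasoned that the ring would start out stabilised. The forecaster argued that the nitrile imine would be a high-energy dipole. Dinitrogen should help the overall energy, but the transition state should pay for the lost ring stabilisation before the new triple bonds are complete. From these points the forecaster inferred one figure for the barrier.

How long are the two breaking bonds at the saddle point? The forecaster expected them to lengthen unequally. The forecaster mistook C3-N5 for the weaker ring bond, though an N-N bond like N7-N1 is normally weaker than a C-N bond. On the forecaster's premise, C3-N5 should stretch the longer of the two. N7-N1 should stay shorter, since the nitrogen lone pairs should still interact.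

Where on the path does the saddle point lie? Opening the ring toward a high-energy dipole should cost energy, so the transition state should lie late. The ring should be largely unravelled there.

That is the forecast, and I put it aside. Now I open the calculation and take one question at a time. The level is ωB97M-V/def2-TZVP//B3LYP-D3(BJ)/def2-SVP in the gas phase and the energies are given in electronic energy with zero-point energy, unless something else is named; a barrier is counted from the minimum at the reactant end of the path. The structure at the top of the climb has a single imaginary frequency of 441i cm-1. I take the height next. Keeping the structures of the saddle point and of the minima on both sides as B3LYP-D3(BJ)/def2-SVP gave them, the barrier in electronic energy with zero-point energy above the minimum at the reactant end of the path in the gas phase is 33.3 kcal/mol at B3LYP-D3(BJ)/def2-SVP, 30.0 kcal/mol at B3LYP-D3(BJ)/def2-TZVP, 39.4 kcal/mol at M06-2X/def2-TZVP, 41.6 kcal/mol at PBE0-D3(BJ)/def2-SVP and 40.9 kcal/mol at ωB97M-V/def2-TZVP. The blind forecast of 42.0 kcal/mol for the barrier in electronic energy with zero-point energy above the minimum at the reactant end of the path at ωB97M-V/def2-TZVP//B3LYP-D3(BJ)/def2-SVP in the gas phase lies 1.1 kcal/mol over the calculated value and counts as a hit.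

I look at the far end of the path too, and I write down a reaction energy of 12.5 kcal/mol in electronic energy with zero-point energy between the minima at the two ends of the path at ωB97M-V/def2-TZVP//B3LYP-D3(BJ)/def2-SVP in the gas phase. Does a surrounding medium move the barrier? Going from the gas phase to the SMD (solvation model based on density) continuum model of acetonitrile at B3LYP-D3(BJ)/def2-SVP, in electronic energy, raises the barrier, counted from the minimum at the reactant end of the path, by 1.2 kcal/mol. The other medium gets its own check. Going from the gas phase to the SMD (solvation model based on density) continuum model of toluene at B3LYP-D3(BJ)/def2-SVP, in electronic energy, moves the barrier, counted from the minimum at the reactant end of the path, by 1.0 kcal/mol, which counts as about the same.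

Now the geometry, one bond at a time. The ring begins with C3-N5 at 1.37 Å at the reactant end of the path. The saddle point has C3-N5 at 1.77 Å at the transition state. The forecast of 2.05 Å for C3-N5 is 0.28 Å longer than the calculated value.

I go to the second breaking bond. The ring begins with N7-N1 at 1.33 Å at the reactant end of the path. The saddle point has N7-N1 at 2.19 Å at the transition state. The forecast of 1.90 Å for N7-N1 is 0.29 Å shorter than the calculated value.

Lengths alone leave me short of the electronic picture, so I turn to bonding. Bond orders are Wiberg bond orders in the IAO basis and charges are IAO charges, at B3LYP-D3(BJ)/def2-SVP. For the breaking pair I read C3-N5 with a bond order of 0.54 at the transition state and N7-N1 with a bond order of 0.30. For the other two bonds on my list I read C3-N8 with a bond order of 1.92 and N1-N5 with a bond order of 2.52.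

What does the motion over the saddle look like? Of the stretching of the two breaking bonds in the imaginary mode, C3-N5 makes up 88%. I commit to the shape of the path next. The path runs in one stage. As to the sequence of the two breaking bonds, along the path C3-N5 lags behind N7-N1.

One question remains: how far along the path is the saddle point? C3-N5 stands at 59% of its change in bond order at the transition state. For the other bond, N7-N1 stands at 76% of its change in bond order. The two breaking bonds have made 68% of their change in bond order on average. The blind forecast that the transition state would be late holds: the transition state is late.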